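One bond has to form in the step `[CH2:1]=[CH:2]CN(C(c1c(ccc(c1)Cl)O)=O)c1c(Cl)cc(c[c:4]1)N1CCCC1>>N1(c2[c:4](cc(N3CCCC3)cc2Cl)[CH2:1][CH:2]C1)C(=O)c1c(O)ccc(Cl)c1`: C1-C4, between the terminal methylene carbon of the allyl group and the ring carbon C4. No drawn bond breaks. The reaction is a six-membered ring closure by an aryl radical onto an allyl group. In the same step C1-C2 becomes single, and the unpaired electron drawn on C4 in the reactant stands on C2 in the product. C4 belongs to an aromatic ring and lies next to the carbon that bears the amide nitrogen. That nitrogen carries the allyl group through a methylene carbon bonded to C2, so the new bond closes a ring through the nitrogen. The same aromatic ring has a chlorine atom on the other side of the nitrogen-bearing carbon and a pyrrolidine nitrogen across the ring from that carbon. The amide carbonyl carries a second aromatic ring with a chlorine atom and a hydroxyl group. How close do C1 and C4 come at the transition state, and how far has C1-C2 stretched in that structure? The saddle point shows C1-C4 at 2.34 Å at the saddle point, beside C1-C2 of length 1.35 Å at the transition state. For comparison, the calculation finds a C1-C2 separation of 1.32 Å at the path's start and C1-C2 at 1.49 Å at the path's end. The finished ring contains C1-C4 at 1.51 Å at the path's end. How high is the climb to the saddle point, and where does the step finish in energy? For the energies, counting starts at the reactant-side minimum, with gas-phase electronic energy. OrbMol v2 (a neural network potential) gave geometries and energies. This step carries a barrier that comes to 4.4 kcal/mol. The overall balance is a reaction energy that comes to -38.9 kcal/mol from the first minimum to the last. The path was traced from one initial conformer. The potential imitates ωB97M-V/def2-TZVPD.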